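`C[C:2](C)=[N+:8](c1cccc(F)c1)[BH3-:5]>>C[CH:2](C)[N:8](c1cccc(F)c1)[BH2:5]`

`C[C:2](C)=[N+:8](Cc1ccccc1)[BH3-:5]>>C[CH:2](C)[N:8](Cc1ccccc1)[BH2:5]`

Each of the two reactions drawn here, read from left to right, is a hydride shift from boron to carbon in the Lewis adduct of a borane and an imine.

A single change separates the two structures: the group on N8, which is a 3-fluorophenyl ring in the 3-fluorophenyl member and a benzyl group in the benzyl member. The rest of the drawing is common to both. Each reactant joins an imine to a borane through the bond between N8 and B5: N8 carries a formal positive charge, and B5 carries a formal negative charge and three hydrogens, one of them H5. C2, bearing two methyl groups, is double-bonded to N8. In both members the bond H5-C2 forms, the bond B5-H5 breaks, and C2-N8 drops to a single bond. The varied group stands on N8, which keeps its three neighbours throughout and is bonded to both C2 and B5, the two atoms between which H5 shifts. In the 3-fluorophenyl member a ring carbon is bonded directly to N8, and the fluorine stands meta to that carbon; in the benzyl member a methylene carbon links N8 to an unsubstituted phenyl ring. Each product carries no formal charges: N8 bears an isopropyl group built on C2 and H5, the varied group, and B5 with its two remaining hydrogens.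

A barrier means, for both members, the height above the reactant at its lowest located minimum; at 1.0 kcal/mol or less a gap counts as too close to call; one set of geometries, from the gas phase, serves both media; every barrier below is an electronic energy at B3LYP-D3(BJ)/def2-SVP.

In the gas phase, the 3-fluorophenyl member has a barrier of 25.3 kcal/mol and the benzyl member one of 27.2 kcal/mol; the 3-fluorophenyl member's is the lower by 1.9 kcal/mol.

In a conductor-like polarizable continuum model of acetonitrile one finds a barrier of 28.2 kcal/mol for the 3-fluorophenyl member and of 29.9 kcal/mol for the benzyl member: the 3-fluorophenyl member has the lower barrier, by 1.7 kcal/mol.

The 3-fluorophenyl member's barrier moves by +2.9 kcal/mol from the gas phase to the conductor-like model of acetonitrile, the benzyl member's by +2.7 kcal/mol; the gap between the two, counted as the benzyl member's barrier less the 3-fluorophenyl member's, changes from +1.9 kcal/mol to +1.7 kcal/mol, by 0.2 kcal/mol.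

Taking the counted pairs of the class together, 115 pairs of 80 reactions, a barrier's move has a median size of 2.7 kcal/mol, a gap's move one of 0.5 kcal/mol, and eight of ten gaps move by no more than 1.0 kcal/mol; 75 of the pairs have a gap that is called in the gas phase: in the conductor-like model of acetonitrile the order is kept in 65 of these, turned round in none and too close to call in 10; this pair is among those counted.

When a further pair of the class is taken up, take the gap in the gas phase as the estimate of the gap in the conductor-like model of acetonitrile, usually to within 1.0 kcal/mol; a single barrier is another matter: its median move, 2.7 kcal/mol, is at least twice the gap's, 0.5 kcal/mol; how true the continuum model is lies outside these numbers.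

Worked on this pair: a move of 0.2 kcal/mol, within the allowance of 1.0 kcal/mol; the 3-fluorophenyl member has the lower barrier in the gas phase and in the conductor-like model of acetonitrile alike: the order holds.

How often such an estimate holds was counted on some computed cases of the class; for further cases it may hold less often.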